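Which bonds have to be made and broken in `C[Si](C)(C)[c:7]1o[cH:3][cH:4][cH:5]1.FC[CH:6]=[O:9]>>C[Si](C)(C)[C@:7]12O[C@H:3]([CH:4]=[CH:5]1)[O:9][C@@H:6]2CF`? Two bonds form, C7-C6 and C3-O9. No pair of atoms loses its bond altogether. C6-O9 drops to a single bond. C7-C5 and C4-C3 each drop to a single bond. C5-C4 rises to a double bond. The trimethylsilyl group stays on C7, the fluoromethyl group stays on C6, and the ring oxygen remains bonded to C7 and C3.

The step drawn here, read from left to right, is a hetero-Diels-Alder reaction of a diene with a heterodienophile.

Where do the structures behind the energies come from? The saddle point and the minima on both sides were optimised at B3LYP-D3(BJ)/def2-SVP in gas phase. At the saddle point the reacting atoms form a ring of six atoms, and the transition state is endo. Every other level here is a single point on those structures.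

How high is the barrier at the level of the geometries? Energies are given in electronic energy at B3LYP-D3(BJ)/def2-SVP in the gas phase and a barrier is counted from the separated molecules, unless something else is named. The calculation finds a barrier that comes to 18.1 kcal/mol in electronic energy above the separated molecules at B3LYP-D3(BJ)/def2-SVP in the gas phase. For the step as a whole, it yields a reaction energy of 3.8 kcal/mol in electronic energy between the separate, relaxed molecules of the two sides at B3LYP-D3(BJ)/def2-SVP in the gas phase.

What does B3LYP/6-31G(d) make of this saddle point? Here the saddle point carries a barrier that comes to 26.0 kcal/mol in electronic energy above the separated molecules at B3LYP/6-31G(d)//B3LYP-D3(BJ)/def2-SVP in the gas phase. The step as a whole comes with a reaction energy of 11.3 kcal/mol in electronic energy between the separate, relaxed molecules of the two sides at B3LYP/6-31G(d)//B3LYP-D3(BJ)/def2-SVP in the gas phase. With B3LYP-D3(BJ)/def2-SVP as the reference, B3LYP/6-31G(d)//B3LYP-D3(BJ)/def2-SVP gives a barrier, counted from the separated molecules, that is 7.9 kcal/mol higher, in electronic energy in the gas phase.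

And what does M06-2X/6-311+G(d,p) give for the same structures? The saddle point now stands at a barrier that comes to 20.2 kcal/mol in electronic energy above the separated molecules at M06-2X/6-311+G(d,p)//B3LYP-D3(BJ)/def2-SVP in the gas phase. For the whole step, the calculation has a reaction energy of 1.7 kcal/mol in electronic energy between the separate, relaxed molecules of the two sides at M06-2X/6-311+G(d,p)//B3LYP-D3(BJ)/def2-SVP in the gas phase. With B3LYP-D3(BJ)/def2-SVP as the reference, M06-2X/6-311+G(d,p)//B3LYP-D3(BJ)/def2-SVP gives a barrier, counted from the separated molecules, that is 2.1 kcal/mol higher, in electronic energy in the gas phase.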